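What exactly is "the barrier" of `O=[C:4]([N:8]=[N+:6]=[N-:5])[CH:1]1CCC1>>[N:5]#[N:6].O=[C:4]=[N:8][CH:1]1CCC1`, if one saddle point can be quoted as several different numbers?

Let us begin with the bonds, because they say what the saddle point belongs to. One bond forms, C1-N8, and two break, C1-C4 and N8-N6. In `[N-:5]=[N+:6]=[N:8][C:4](=O)[CH:1]1CCC1`, C4 carries the doubly bonded oxygen, the ring carbon C1 and the azide chain N8, N6, N5. C1 trades its partner, C4 for N8, and the chain gives up N6 and N5 as `[N:5]#[N:6]`. C4-N8 rises to a double bond. N6-N5, drawn double in the reactant, is the triple bond of the departing molecule. The four-membered carbon ring is drawn intact on both sides of the arrow, in `[N-]=[N+]=NC(=O)C1CCC1` and in `O=C=NC1CCC1`.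

That leaves three open questions. How high is the saddle point that carries these changes? How does the number depend on the kind of energy quoted? And from where is it counted?

We need a convention before any figure: barriers are counted from the reactant at its lowest located minimum; unless something else is named they are given in electronic energy, in the gas phase, at ωB97M-V/def2-TZVP//B3LYP-D3(BJ)/def2-SVP. For this step the calculation has a barrier in electronic energy above the reactant at its lowest located minimum at ωB97M-V/def2-TZVP//B3LYP-D3(BJ)/def2-SVP in the gas phase that comes to 26.6 kcal/mol.

Now walk from one kind of energy to the next. With the zero-point term included, the computed step has a barrier in electronic energy with zero-point energy above the reactant at its lowest located minimum at ωB97M-V/def2-TZVP//B3LYP-D3(BJ)/def2-SVP in the gas phase that comes to 23.7 kcal/mol. Enthalpy is the next kind, and here the calculation has a barrier in enthalpy above the reactant at its lowest located minimum at ωB97M-V/def2-TZVP//B3LYP-D3(BJ)/def2-SVP in the gas phase that comes to 24.1 kcal/mol. As a shift, going from electronic energy to enthalpy at B3LYP-D3(BJ)/def2-SVP in the gas phase lowers the barrier, counted from the reactant at its lowest located minimum, by 2.5 kcal/mol.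

Then comes free energy. The computed step has a barrier in free energy (harmonic, 1 atm) above the reactant at its lowest located minimum at ωB97M-V/def2-TZVP//B3LYP-D3(BJ)/def2-SVP in the gas phase that comes to 23.5 kcal/mol. Seen as a shift, going from electronic energy to free energy (harmonic, 1 atm) at B3LYP-D3(BJ)/def2-SVP in the gas phase lowers the barrier, counted from the reactant at its lowest located minimum, by 3.1 kcal/mol. The free energy of activation is the gap between the saddle point and its starting point in that kind of energy, and it is the quantity that rate theory works with.

Two choices remain inside free energy. One is the treatment of the low modes, and with that choice made the step has a barrier in free energy (low modes after Grimme, 1 atm) above the reactant at its lowest located minimum at ωB97M-V/def2-TZVP//B3LYP-D3(BJ)/def2-SVP in the gas phase that comes to 23.4 kcal/mol. The other is the standard state, which gives a barrier in free energy (harmonic, 1 M) above the reactant at its lowest located minimum at ωB97M-V/def2-TZVP//B3LYP-D3(BJ)/def2-SVP in the gas phase that comes to 23.5 kcal/mol. With both choices made, the calculation arrives at a barrier in free energy (low modes after Grimme, 1 M) above the reactant at its lowest located minimum at ωB97M-V/def2-TZVP//B3LYP-D3(BJ)/def2-SVP in the gas phase that comes to 23.4 kcal/mol.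

The last question is where the count begins. A single molecule enters this step, so the starting point is that molecule, and every figure so far is counted from its lowest minimum. The path has a starting point of its own as well. For that start the step has a barrier in electronic energy above the minimum at the reactant end of the path at ωB97M-V/def2-TZVP//B3LYP-D3(BJ)/def2-SVP in the gas phase that comes to 26.6 kcal/mol.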